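The bonds to be made and broken are read from the labels of the drawn reaction, `C[C:5](C)([NH:7][NH:4]O)[CH3:6]>>C[C-:5](C)/[NH+:7]=[N:4]\O.[CH4:6]`. A carbon-hydrogen bond forms, a carbon-carbon bond breaks, a hydrogen-nitrogen bond breaks and a nitrogen-nitrogen single bond becomes a double bond: this pattern the step shares with the other members of its class, steps that start from one molecule, all from a public data set, all recomputed alike. In the steps of one class the same bonds change and the same ones share an atom; the members have at most 10 non-hydrogen atoms. In this case C6-H4 forms, while C5-C6 and N4-H4 break. The reactant `C[C:5](C)([CH3:6])[NH:7][NH:4]O` is a single open-chain molecule without formal charges, built on two bonded nitrogen atoms, with a tert-butyl group at one end of the chain and a hydroxyl group at the other. N7 bears one hydrogen and the tert-butyl group, which is attached through its quaternary carbon C5. That carbon is bonded to N7 and to three methyl carbons, and C6 is the one of these that reacts. N4 bears the hydroxyl group and H4, the hydrogen transferred in this step. C6 and H4 end up together in the small product, methane, `C`. The other product, `C[C-:5](C)/[NH+:7]=[N:4]\O`, is new in its double bond between the two nitrogen atoms and in its pair of formal charges on neighbouring atoms: C5 now bears two methyl groups and a negative charge, N7 bears a positive charge, and N4 keeps the hydroxyl group as its one substituent.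
Counted from the minimum at the reactant end of the path: electronic energies, gas phase, geometries from B3LYP-D3(BJ)/def2-SVP throughout. At B3LYP/def2-SVP this step's barrier is 66.7 kcal/mol, at B3LYP-D3(BJ)/def2-SVP 66.6 kcal/mol: a move by -0.1 kcal/mol. The 57 steps of its class computed alike show -0.4 kcal/mol in the median for that change, eight of ten between -0.9 kcal/mol and +0.3 kcal/mol: this step lies inside that span. A small median move, -0.4 kcal/mol: the allowance is what to mind; take the barrier at B3LYP/def2-SVP of a next step computed alike and add the median of its class; the barrier at B3LYP-D3(BJ)/def2-SVP should lie within 0.7 kcal/mol of that: of the steps counted, eight of ten or more bear that out. Left as it stands, this step's 66.7 kcal/mol at B3LYP/def2-SVP lies 0.1 kcal/mol from its barrier at B3LYP-D3(BJ)/def2-SVP; the sum with the median, 66.3 kcal/mol, is 0.3 kcal/mol off, within the allowance; here the barrier at B3LYP/def2-SVP taken as it is lies nearer than the sum. This step belongs to the 57 steps counted. On the same geometries the more reliable ωB97M-V/def2-TZVP gives this step a barrier of 73.9 kcal/mol.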